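I begin with what the forecaster saw: `[CH3:3][OH:9].CC(C)[N:6]=[C:8](C)C>>[CH2:3]=[O:9].CC(C)[NH:6][CH:8](C)C`. The forecaster thought first that no metal and no acid stood by to lower the cost. As drawn, from left to right, this step is an uncatalysed transfer of two hydrogens from an alcohol to an imine. Partner A is `[CH3:3][OH:9]`, which bears O9, C3, H3 and H9, and partner B is `C[C:8](C)=[N:6]C(C)C`, which bears N6 and C8.

I read the drawing before anything else. H3 sits on C3, H9 sits on O9, and C3 is joined to O9. N6 and C8 share a double bond, C8 carries two methyl groups, and N6 carries an isopropyl group. So H3 has to travel from C3 to C8, and H9 has to travel from O9 to N6. H3-C3 and O9-H9 break. H3-C8 and H9-N6 form. C3-O9 rises to a double bond, and C8-N6 drops to a single bond. I commit to that bookkeeping and go back to the forecast.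

The forecaster reasoned that stripping two hydrogens from partner A should cost energy and that saturating partner B should pay back a comparable amount. The forecaster judged that the methyl groups on C8 should make that carbon a poorer acceptor of the incoming hydride. The forecaster inferred a figure for the barrier from these points. It inferred as well that the transition state should be central. The forecaster expected the two hydrogen motions to be unequal. It reasoned that the proton move from O9 to N6 should be easy and should lead. It concluded that O9-H9 should be the less stretched of the two breaking bonds. It reasoned that the hydride move from C3 should be the hard part and should set the barrier. It concluded that H3-C3 should be the more stretched one. The forecaster guessed a length for each of the two.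

Now I leave the forecast and take the calculation, one question at a time. What follows is free energy (low modes after Grimme, 1 atm) at ωB97X-D/def2-TZVP on geometries from B3LYP-D3(BJ)/def2-SVP in the gas phase wherever nothing else is named, with each barrier counted from the complex of the two partners. What does reaching the saddle point cost each partner? The electronic distortion energy of partner A at B3LYP-D3(BJ)/def2-SVP in the gas phase, 80.0 kcal/mol, is larger than that of partner B, 11.4 kcal/mol. Against that stands an electronic interaction energy of -73.6 kcal/mol between the two distorted partners at the transition state at B3LYP-D3(BJ)/def2-SVP in the gas phase. I want the free-energy figure next, and I want it across the levels. On the geometries optimised at B3LYP-D3(BJ)/def2-SVP, the saddle point's and those of the minima on both sides, the barrier in free energy (low modes after Grimme, 1 atm) above the complex of the two partners in the gas phase comes to 32.9 kcal/mol at B3LYP-D3(BJ)/def2-SVP, 37.0 kcal/mol at B3LYP/6-31G(d), 34.7 kcal/mol at B3LYP-D3(BJ)/def2-TZVP, 38.1 kcal/mol at M06-2X/6-31G(d) and 37.4 kcal/mol at ωB97X-D/def2-TZVP. The blind forecast of 38.0 kcal/mol for the barrier in free energy (low modes after Grimme, 1 atm) above the complex of the two partners at ωB97X-D/def2-TZVP//B3LYP-D3(BJ)/def2-SVP in the gas phase came out 0.6 kcal/mol too high, which counts as a hit. Then I look at the two ends of the path. The step carries a reaction energy in free energy (low modes after Grimme, 1 atm) between the minima at the two ends of the path at ωB97X-D/def2-TZVP//B3LYP-D3(BJ)/def2-SVP in the gas phase that comes to 8.4 kcal/mol.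

Now I go to the saddle point itself and take the two breaking bonds in turn. I start on the carbon side. Here I have H3-C3 measuring 1.11 Å at the reactant end of the path and H3-C3 measuring 1.26 Å at the transition state. The forecast of 1.38 Å for H3-C3 came out 0.12 Å too long. Then I move to the oxygen side. Here I have O9-H9 measuring 0.99 Å at the reactant end of the path and O9-H9 measuring 1.51 Å at the transition state. The forecast of 1.20 Å for O9-H9 came out 0.31 Å too short. Next I look at the two bonds being made. The saddle point has H3-C8 measuring 1.56 Å and H9-N6 measuring 1.09 Å. The destination is H3-C8 measuring 1.12 Å at the product end of the path and H9-N6 measuring 1.02 Å.

I now switch from lengths to bonding. By bond order is meant the Wiberg bond order in the IAO basis, by charge the IAO charge, at B3LYP-D3(BJ)/def2-SVP. How far has each bond got? On the carbon side, H3-C3 has made 35% of its change in bond order at the transition state, and H3-C8 has made 32% of its change in bond order. On the side of O9 and N6, O9-H9 has made 75% of its change in bond order, and H9-N6 has made 73% of its change in bond order. I compare the two breaking bonds directly: the bond order of O9-H9 at the transition state, 0.20, is smaller than that of H3-C3, 0.62. Beside them I place C3-O9 with a bond order of 1.33 at the transition state and C8-N6 with a bond order of 1.38. What about the sequence? Along the path O9-H9 changes before H3-C3, and along the path H3-C3 lags behind H9-N6. The path has a single stage. I also check the charge between the partners: partner B has given up 0.11 e of charge at the transition state, and partner A has taken up 0.11 e of charge at the transition state. One question remains, the look of the transition state. The four forming and breaking bonds have made 54% of their change in bond order on average at the transition state. The blind forecast that the transition state would be central holds: the saddle point is central.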